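`COC[Si:4](C)(C)[N:2](C)[C:9](C)=[O:6]`

Look first at what sits around the reacting atoms. Si4 carries two methyl groups and a methoxymethyl group, and its fourth bond goes to N2. N2 also bears a methyl group and is joined to C9, and C9 carries a methyl group of its own and a double bond to O6. So you have a silyl group on the nitrogen of an amide, with the carbonyl oxygen close by. Here is the reaction: `COC[Si:4](C)(C)[N:2](C)[C:9](C)=[O:6]>>COC[Si:4](C)(C)[O:6]/[C:9](C)=[N:2]/C`.

The step drawn here, read from left to right, is a 1,3-shift of a silyl group from nitrogen to oxygen.

What has to change? The Si4-N2 bond breaks and the Si4-O6 bond forms. N2-C9 rises to a double bond, and C9-O6 drops to a single bond.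

How hard would you expect that to be, working from the structures alone? The forecaster pictured silicon bonded to nitrogen and oxygen at once. It reasoned that silicon would tolerate this extra bonding partner well. It also thought that the polarized amide oxygen would be ready to capture silicon. The forecaster argued that the nitrogen lone pair would lean toward the carbonyl and weaken the bond to silicon.

And the overall energy change? The forecaster reasoned that the silicon-oxygen bond would be stronger than the silicon-nitrogen bond. It argued that the carbon-oxygen double bond would also be stronger than the carbon-nitrogen double bond, and that the two effects would oppose each other. It expected silicon's preference for oxygen to tip the balance and leave the step downhill.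

Now for the numbers. Barriers are counted from the reactant at its lowest located minimum; unless something else is named they are given in electronic energy, in the gas phase, at ωB97M-V/def2-TZVP//B3LYP-D3(BJ)/def2-SVP. For this shift the calculation arrives at a barrier in electronic energy above the reactant at its lowest located minimum at ωB97M-V/def2-TZVP//B3LYP-D3(BJ)/def2-SVP in the gas phase that comes to 16.1 kcal/mol.

The blind forecast of 26.0 kcal/mol for the barrier in electronic energy above the reactant at its lowest located minimum at ωB97M-V/def2-TZVP//B3LYP-D3(BJ)/def2-SVP in the gas phase came out 9.9 kcal/mol too high.

What do other levels make of the same saddle point? On the geometries optimised at B3LYP-D3(BJ)/def2-SVP, the saddle point's and those of the minima on both sides, the barrier in electronic energy above the reactant at its lowest located minimum in the gas phase comes to 18.4 kcal/mol at B3LYP-D3(BJ)/def2-SVP, 18.0 kcal/mol at B3LYP-D3(BJ)/def2-TZVP, 17.1 kcal/mol at M06-2X/def2-TZVP, 19.5 kcal/mol at ωB97X-D/6-311+G(d,p) and 16.1 kcal/mol at ωB97M-V/def2-TZVP.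

Now measure three of these against the level of the geometries. Going from B3LYP-D3(BJ)/def2-SVP to B3LYP-D3(BJ)/def2-TZVP//B3LYP-D3(BJ)/def2-SVP, in electronic energy in the gas phase, moves the barrier, counted from the reactant at its lowest located minimum, by 0.4 kcal/mol, which counts as about the same. Next, going from B3LYP-D3(BJ)/def2-SVP to M06-2X/def2-TZVP//B3LYP-D3(BJ)/def2-SVP, in electronic energy in the gas phase, lowers the barrier, counted from the reactant at its lowest located minimum, by 1.3 kcal/mol. The third comparison is this: going from B3LYP-D3(BJ)/def2-SVP to ωB97X-D/6-311+G(d,p)//B3LYP-D3(BJ)/def2-SVP, in electronic energy in the gas phase, raises the barrier, counted from the reactant at its lowest located minimum, by 1.1 kcal/mol.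

Where does the step lead? The path ends with a 1.5 kcal/mol reaction energy in electronic energy between the minima at the two ends of the path at ωB97M-V/def2-TZVP//B3LYP-D3(BJ)/def2-SVP in the gas phase. The geometry's own level has a 3.2 kcal/mol reaction energy in electronic energy between the minima at the two ends of the path at B3LYP-D3(BJ)/def2-SVP in the gas phase. The step also carries a 3.4 kcal/mol reaction energy in electronic energy between the separate, relaxed molecules of the two sides at ωB97M-V/def2-TZVP//B3LYP-D3(BJ)/def2-SVP in the gas phase.

The blind forecast of -4.0 kcal/mol for the reaction energy in electronic energy between the separate, relaxed molecules of the two sides at ωB97M-V/def2-TZVP//B3LYP-D3(BJ)/def2-SVP in the gas phase came out 7.4 kcal/mol too low.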